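`Fc1c(F)c(F)c([C:6]#[N+:5][CH2-:3])c(F)c1F.CCC[C:9]#[N:8]`

All right, we look at one position only, the group on C6, and we try four groups there: pentafluorophenyl, isopropyl, 4-bromophenyl and isobutyl. Let us put one member on the board with its reacting atoms labelled: `Fc1c(F)c(F)c([C:6]#[N+:5][CH2-:3])c(F)c1F.CCC[C:9]#[N:8]>>CCC[C:9]1=[N:8][CH2:3][N:5]=[C:6]1c1c(F)c(F)c(F)c(F)c1F`. The other three starting molecules are `[CH2-][N+]#CC(C)C`, `[CH2-][N+]#Cc1ccc(Br)cc1` and `[CH2-][N+]#CCC(C)C`, and the partner is `CCCC#N` throughout.

What do all four share? Each starting molecule has a chain of three atoms, C6, N5 and C3, with a triple bond from C6 to N5, a formal plus charge on N5 and a formal minus charge on the methylene end, C3. The partner brings C9 and N8, drawn with a triple bond between them. Two bonds form, C6-C9 and C3-N8, and C9-N8 and C6-N5 are each drawn as a double bond in the product. The product as drawn has a five-membered ring of three carbons and two nitrogens.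

What differs? The change sits directly on C6, one of the atoms that take a new bond. Two members put a phenyl ring there: in the pentafluorophenyl member, fluorine stands on all five free ring carbons, and in the 4-bromophenyl member, a single bromine stands on the ring carbon opposite the point of attachment. The other two put a saturated carbon there: in the isopropyl member, that carbon bears two methyl groups, and in the isobutyl member, it is a methylene whose neighbour carries the branch. So we have two pairs as drawn. How high is the barrier for each group, and what else changes from member to member along with it?

Let us fix our convention: unless something else is named, an energy here is an electronic energy at ωB97M-V/def2-TZVP on geometries from B3LYP-D3(BJ)/def2-SVP in the gas phase and a barrier is counted from the separated molecules.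

Now the climb. In rising order of the barrier in electronic energy above the separated molecules at ωB97M-V/def2-TZVP//B3LYP-D3(BJ)/def2-SVP in the gas phase: the pentafluorophenyl member, 7.9 kcal/mol, and the isopropyl member, 8.3 kcal/mol, and the 4-bromophenyl member, 8.7 kcal/mol, and the isobutyl member, 8.9 kcal/mol, about the same. We are looking at a range of 1.1 kcal/mol between the lowest and the highest value of the barrier in electronic energy above the separated molecules at ωB97M-V/def2-TZVP//B3LYP-D3(BJ)/def2-SVP in the gas phase in the series.

Does the reaction energy change from member to member along with the barrier? In rising order of the reaction energy in electronic energy between the separate, relaxed molecules of the two sides at ωB97M-V/def2-TZVP//B3LYP-D3(BJ)/def2-SVP in the gas phase: the isopropyl member, -64.3 kcal/mol, and the isobutyl member, -64.2 kcal/mol, about the same; the pentafluorophenyl member, -62.8 kcal/mol, and the 4-bromophenyl member, -62.1 kcal/mol, about the same.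

We move to the saddle point itself, and we fix our terms: by bond order is meant the Wiberg bond order in the IAO basis, by charge the IAO charge, at B3LYP-D3(BJ)/def2-SVP. Take one atom at a time. C3 is the methylene end, where the formal minus charge is drawn, so what does it carry in each member? In rising order of the charge on C3 at the transition state: the isobutyl member, -0.16 e, and the isopropyl member, -0.16 e, about the same; the 4-bromophenyl member, -0.13 e, and the pentafluorophenyl member, -0.11 e, about the same. And what about C6, the atom that bears the varied group? In rising order of the charge on C6 at the transition state: the 4-bromophenyl member, -0.02 e, and the pentafluorophenyl member, -0.02 e, about the same; the isopropyl member, 0.01 e, and the isobutyl member, 0.02 e, about the same.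

How far have the new bonds come? The transition state is early in all four members. On average the two forming bonds stand at 25% of their change in bond order at the transition state of the pentafluorophenyl member, and on average the two forming bonds stand at 25% of their change in bond order at the transition state of the 4-bromophenyl member. Turning to the two saturated groups, on average the two forming bonds stand at 24% of their change in bond order at the transition state of the isopropyl member, and on average the two forming bonds stand at 24% of their change in bond order at the transition state of the isobutyl member.

How evenly do the two new bonds change? Our board now has a synchronicity of 0.85 at the transition state of the isobutyl member, a synchronicity of 0.85 at the transition state of the isopropyl member and a synchronicity of 0.90 at the transition state of the 4-bromophenyl member. That leaves a synchronicity of 0.95 at the transition state of the pentafluorophenyl member, and at the transition state of the pentafluorophenyl member, C6-C9 and C3-N8 are about equally far along.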